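The forecaster thought first of a ring of reacting atoms in which a hydrogen and a carbon group change hands between the two reactants. The reactants are `C[CH:5]=[O:2]` and `C=[C:9](C)[CH2:8][NH2:1]`; the products are `[NH:1]=[CH2:8]` and `C=[C:9](C)[CH:5](C)[OH:2]`. Read off the drawn structures, C5-C9 forms and O2-H1 forms, while C9-C8 breaks and N1-H1 breaks. C8-N1 rises to a double bond, and C5-O2 drops to a single bond.

How high would the barrier be? The forecaster reasoned that the carbon handed over is the alkene carbon bonded to C8, and that the alkene would stay where it is. It reasoned that no pi system inside the ring would relay the electrons, so that a strong carbon-carbon sigma bond should have to break unaided. The forecaster judged the amine hydrogen to be only weakly acidic. A costly climb was therefore expected.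

Where would the hydrogen sit? The forecaster reasoned that negative charge should gather on the oxygen as the new carbon-carbon bond is made, and that the nitrogen lone pair should push the carbon group out. It thought that the hydrogen would be shared about evenly between nitrogen and oxygen. The forecaster expected the hydrogen to be somewhat closer to the oxygen than to the nitrogen. For the look of the transition state as a whole, the forecaster expected a central one.

Bond orders (Wiberg, IAO basis) and IAO charges are ours, at B3LYP-D3(BJ)/def2-SVP on the geometries of the RGD1 data set. The saddle point and the energies are that set's own: electronic energies at B3LYP-D3/TZVP in the gas phase, each side as the set optimised it, each molecule on its own. The set assigned the saddle point to this reaction with a trained classifier, and it reports no path followed from it at a DFT level.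

What does the saddle point look like? Its reacting atoms form a ring of six atoms. On the carbon side the optimised structure has C5-C9 at 1.81 Å at the transition state and C9-C8 at 2.02 Å.

Where is the hydrogen with respect to the oxygen? The geometry shows O2-H1 at 1.50 Å. On this distance, the forecast of 1.22 Å for O2-H1 was 0.28 Å too short.

And with respect to the nitrogen? The same geometry has N1-H1 at 1.09 Å. The forecast of 1.30 Å for N1-H1 was 0.21 Å too long.

What do the bond orders say of the two bonds that form? Here the bond order of O2-H1 at the transition state, 0.21, is smaller than that of C5-C9, 0.63. For the two bonds that break, the bond order of N1-H1 at the transition state, 0.69, is larger than that of C9-C8, 0.44. The two bonds that only change their order show a bond order of 1.41 for C8-N1 at the transition state and a bond order of 1.32 for C5-O2.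

How far has each bond come? On the carbon side, C5-C9 stands at 65% of its change in bond order, and C9-C8 stands at 55% of its change in bond order. For the hydrogen, O2-H1 stands at 24% of its change in bond order, and N1-H1 stands at 26% of its change in bond order. Between the two kinds of bond, at the transition state, C5-C9 is further along than O2-H1, and at the transition state, N1-H1 is less advanced than C9-C8.

What follows for the four bonds as a group? On average the four forming and breaking bonds stand at 43% of their change in bond order at the transition state. As to the place of the saddle point between the two sides, the blind forecast that the transition state would be central holds: the transition state is central.

What are the energies? Between the two sides the calculation finds a reaction energy of 11.6 kcal/mol. The way back has a 41.5 kcal/mol reverse barrier above the separate products. In the forward direction there is a barrier above the separate reactants that comes to 53.0 kcal/mol. Regarding this height, the blind forecast of 58.0 kcal/mol for the barrier was 5.0 kcal/mol too high.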